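How high is the barrier of this step? I turn to the drawing.

`[RhH2+:1]<-1<-2(<-[OH:4]C)(<-[P:3](C)(CCC[P:5]1(C)C)C)<-[CH:6](OC(CC1=C(C(c3ccccc3C1=[O:2])=O)O)=O)=[CH2:7]2>>[RhH+:1]<-1(<-[OH:4]C)([C@H:6](OC(=O)CC2C(=[O:2])c3c(C(=O)C=2O)cccc3)[CH3:7])<-[P:3](C)(C)CCC[P:5]1(C)C`

The change drawn is an insertion of an alkene into one rhodium-hydrogen bond of a cationic dihydride. In the starting complex Rh1 holds bis(dimethylphosphino)propane and methanol. Both energies and geometries come from the neural network potential OrbMol v2. Rh1 also holds two hydrides, and H1 is the one that travels. C6 and C7 form the alkene, held side-on. C6 carries an ester oxygen, and the ester runs through a methylene to a quinone ring fused to a benzene ring. That quinone ring holds a hydroxy group and two carbonyls, and O2 belongs to one of them. H4 sits on the methanol oxygen. At the start the alkene is already lined up with the bond from Rh1 to H1.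

The forecaster saw the kind of step, the drawing and a short note on the start, and no number. The forecaster took the cationic centre to have fairly electrophilic hydrides and a weakly back-bonded alkene. Little reorganisation seemed necessary, and H1 only had to slide across to C7 through a tight four-centre arrangement, which pointed the forecaster to a low barrier. The acyloxy oxygen on C6 appeared to polarise the alkene, sending hydrogen to the terminal carbon and leaving the metal on the substituted one, where the oxygen was thought to strengthen the metal-carbon bond. The forecaster weighed the new carbon-hydrogen bond and the real alkyl bond against the lost alkene hold, the lost hydride bond and an open site that the ester carbonyl or an agostic contact could partly fill, and foresaw a moderately downhill step instead of a large drop. Given that downhill course, the forecaster placed the saddle fairly early, with H1 still near the metal and its bond to the metal only a little stretched.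

Now I set that forecast beside the calculation. OrbMol v2 was fitted to ωB97M-V/def2-TZVPD; a small network taught at this level on similar steps corrected its electronic energies. The system is a singly charged cation, computed without a counterion. Gas-phase electronic energy is meant, counted from the first minimum. I read a barrier that comes to 2.9 kcal/mol. One starting conformer stands behind the barrier. The guess for the barrier, 7.0 kcal/mol, turned out 4.1 kcal/mol too high. The step ends 5.4 kcal/mol below its start. The guess for the end minus the start, -7.0 kcal/mol, ended up 1.6 kcal/mol too low.

Now the geometry. C7-H1 forms, and Rh1-H1 and Rh1-C7 pass into an agostic contact. In the second minimum C7-H1 is 1.16 Å. No length is given for C7-H1 at the saddle, where the method is less certain. Rh1-H1 goes from 1.58 Å through 1.63 Å at the saddle point to 1.92 Å. For Rh1-H1 at the saddle point the guess came to 1.68 Å, 0.05 Å too long. Rh1-C7 passes from 2.24 Å through 2.23 Å in the transition state to 2.36 Å. It is not drawn, but at the end H1 and C7 are still held by Rh1, an agostic contact. At the saddle point the angle Rh1-H1-C7 comes to about 85°; it is 72° in the first minimum and 97° in the second minimum.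

I turn to the former alkene. C6-C7 passes from 1.37 Å in the first minimum to 1.42 Å at the transition state and to 1.50 Å in the second minimum. Rh1-C6 passes from 2.10 Å at the transition state to 2.02 Å in the second minimum.

Next comes the diphosphine. Rh1-P3 passes from 2.36 Å through 2.32 Å in the transition structure to 2.21 Å. Rh1-P5 goes from 2.28 Å through 2.32 Å at the saddle point to 2.37 Å. The contact H4···O2 stays at 2.0 Å throughout.

I keep the limits in view. In one direction, forward or back, the barrier lies near the method's error. Zero-point energy is not part of the electronic energies, while a hydrogen moves in this step. Forms with the ligands rearranged were not computed. The earlier and later steps of the cycle were left out.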